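`CC(C)[C:8]#[N+:6][O-:7].Cl[C:3]#[CH:1]`

The isopropyl group sits on C8, the carbon end of `CC(C)[C:8]#[N+:6][O-:7]`. C8 is triply bonded to N6, which carries a formal positive charge, and N6 is singly bonded to O7, which carries a formal negative charge. The three atoms C8, N6 and O7 stand in a row, with a carbon at one end and an oxygen at the other. The other partner, `[CH:1]#[C:3]Cl`, has two carbons, C1 and C3, joined by a triple bond. A chlorine atom sits on C3, and C1 carries a hydrogen.

The step is drawn as `CC(C)[C:8]#[N+:6][O-:7].Cl[C:3]#[CH:1]>>CC(C)[c:8]1[n:6][o:7][c:3](Cl)[cH:1]1`. As drawn, from left to right, this step is a 1,3-dipolar cycloaddition of a nitrile oxide to an alkyne.

Two bonds form: C8-C1 and O7-C3. The product is drawn with a ring of five atoms. In that ring the isopropyl group stands on C8, next to N6, and the chlorine stands on C3, next to O7. C1 lies between C8 and C3. C8-N6 and C1-C3, each drawn triple on the left, are ring bonds on the right, and so is N6-O7. The isopropyl group, the chlorine atom and the hydrogen each stay on their carbon from left to right.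

Two pairs of atoms are the ones to watch along the path: C8 with C1, and O7 with C3. The setting, unless another is named: electronic energy, B3LYP-D3(BJ)/def2-SVP, the gas phase, with a barrier measured from the complex of the two partners. Throughout, by bond order is meant the Wiberg bond order in the IAO basis. How far apart do C8 and C1, and O7 and C3, stand near the start of the stretch in which the bonds change?

1% of the way along the stretch of the path in which the bonds change, the electronic energy at B3LYP-D3(BJ)/def2-SVP in the gas phase lies 10.9 kcal/mol above the complex of the two partners; C8-C1 measures 2.49 Å (bond order 0.07), O7-C3 measures 2.61 Å (0.06).

How high is the barrier of this step?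

The calculation finds a 15.3 kcal/mol barrier at B3LYP-D3(BJ)/def2-SVP in the gas phase, in electronic energy, above the complex of the two partners. Beside it stands an 18.3 kcal/mol barrier at ωB97M-V/def2-TZVP//B3LYP-D3(BJ)/def2-SVP in the gas phase, in electronic energy, above the complex of the two partners.

Where does the transition state lie?

The transition state is reached at 23% of the stretch of the path in which the bonds change.

How far have the bond changes come at the transition state, taken over all of them?

Judged by how far the bond changes have come at the transition state, 18% on average (under 40% early, over 60% late), the transition state is early; the per cent of the stretch says where it lies on the way, which is another measure.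

Along the path the bonds change in one stage. What do C8-C1 and O7-C3 measure further along the stretch?

51% of the way along the stretch of the path in which the bonds change, the electronic energy at B3LYP-D3(BJ)/def2-SVP in the gas phase lies 0.7 kcal/mol below the complex of the two partners; C8-C1 measures 1.86 Å (bond order 0.73), O7-C3 measures 2.11 Å (0.49). The path goes on beyond the point at 51% of that stretch: the energy there is still 80.1 kcal/mol above the minimum at the product end of the path. The step as a whole carries a -80.8 kcal/mol reaction energy at B3LYP-D3(BJ)/def2-SVP in the gas phase, in electronic energy, between the minima at the two ends of the path.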